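How far along its path does the saddle point of this step lie, and does the step go with others of its class?

Let us take it slowly and start from the drawing: `CC[C:6](C1CC1)=[O+:9][BH-:7](C)C>>CC[C@@H:6](C1CC1)[O:9][B:7](C)C`. Begin with C6, the carbon that receives the new bond. In the reactant it carries no hydrogen. It bears an ethyl group, attached through its methylene end, and a cyclopropyl group, attached through one ring carbon, and a double bond joins it to O9. The cyclopropyl group is a three-membered carbon ring. Now move along to O9, which has a formal positive charge. Its second neighbour is B7, which has a formal negative charge. B7 holds four atoms: O9, H7 and the carbons of two methyl groups. So the hydrogen that matters here stands on boron, two bonds away from C6 through O9.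

The step drawn here, read from left to right, is a hydride shift from boron to carbon in the Lewis adduct of a borane and a carbonyl compound.

Now take the changes one at a time, with the product beside us: `CC[C@H:6]([O:9][B:7](C)C)C1CC1`. H7 has moved from boron to carbon: H7-C6 forms and B7-H7 breaks. That makes one bond formed and one broken. Between C6 and O9, the double bond of the reactant drops to a single bond. B7-O9 is drawn as a single bond on both sides. O9 keeps the same two neighbours, C6 and B7, and the formal charges on O9 and B7 are gone from the drawing.

Look again at the two ends of that chain. C6 now bears four different groups: the ethyl group, the cyclopropyl group, the former H7 and O9, and the product is drawn with a defined configuration at this carbon. B7 now holds three atoms: O9 and the carbons of its two methyl groups. The ethyl and methyl groups are drawn unchanged from one side of the step to the other. The three-membered ring is also intact in the product.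

H7-C6 and B7-H7 are the two bonds to watch on the path from the saddle point down to both ends.

Energies are electronic, at B3LYP-D3(BJ)/def2-SVP in the gas phase, counted from the minimum at the reactant end of the path; how far a bond has come means the share made of its change in Wiberg bond order between the path's two ends. This step's barrier is 14.3 kcal/mol and its reaction energy -36.4 kcal/mol. At the saddle point H7-C6 measures 1.94 Å (bond order 0.10) and B7-H7 measures 1.27 Å (bond order 0.79). On the mean the two forming and breaking bonds have come 13% of their way at the saddle point; the 85 steps of its class computed alike show a median of 10%, eight of ten between 4% and 14%: this step lies at the upper edge of that span, within a point of its end. Cut in two at their median reaction energy, -37.5 kcal/mol, these steps part so: the more downhill half has its saddle points at a median of 12%, the other half at 10%: 2 points apart, the more downhill half the further along, but step by step the tie is weak (a correlation of -0.16 between reaction energy and progress; short of -0.50): in this class the two halves do not part clearly; this step is of the less downhill half. Beside two other classes computed alike, from the most downhill on, each with its median reaction energy and the median of how far the bonds have come at its saddle points: this step's class, 85 steps: -37.5 kcal/mol, 10%; a six-electron ring closure of a dienylketene to a cyclohexa-2,4-dienone, 118 steps: -28.6 kcal/mol, 27%; a retro-hetero-Diels-Alder loss of sulfur dioxide from a sultine to a diene, 63 steps: +7.4 kcal/mol, 56%. In this step's class the bonds have come within 6 points of the class's median in eight of ten or more of the steps: so much to allow for on a next step of the class.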